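A: The forecaster could see the structures, the bonds that change, the level and the medium; it had no number from the calculation. Here is the step as drawn: `c1c(F)ccc(c1)/[N:11]=[CH:10]/[C@H](NC(=O)C)CC(=O)O.[OH:2][C:6](=O)[C@H]1[N:5]([C:9]2CCOC[CH:1]=2)CCC1>>Fc1ccc(cc1)[NH:11][C@@H:10]([C@H:1]1COCC/[C:9]1=[N+:5]1/[C@H]([C:6](=O)[O-:2])CCC1)[C@@H](CC(O)=O)NC(=O)C`.

B: What is the class?

A: What happens here is an addition of a proline enamine to an imine.

B: Read me the atoms.

A: In the imine, C10 is double-bonded to N11, and N11 carries the para-fluorophenyl ring. In the enamine, C9 is double-bonded to C1 and singly bonded to N5, the nitrogen of the proline ring. That ring carries the carboxylic acid, with C6, O2 and H2. Two bonds form, C10-C1 and N11-H2, and H2-O2 breaks. In the product, C9-C1 and C10-N11 are drawn as single bonds and N5-C9 as a double bond. N5 carries a formal positive charge, and O2 a formal negative charge.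

B: What did the forecaster make of that?

A: The forecaster reasoned that C1 would attack C10 and that the acid would hand H2 to N11. It reasoned that charge separation would find nothing to stabilise it in the gas phase, so bond formation and proton transfer should be strongly coupled.

B: And the proton?

A: The forecaster expected H2 to sit slightly closer to N11 than to O2. It reasoned that a negative charge developing on N11 would otherwise be very costly.

B: The forming carbon-carbon bond?

A: The forecaster judged that the product would be high in energy in the gas phase, so the transition state should be somewhat late, with C10-C1 fairly advanced.

B: And the barrier?

A: On the electronic surface, the forecaster expected the transition state to lie only slightly above the separated partners. It reasoned that polar attraction would offset much of the intrinsic cost. The forecaster assumed that joining two molecules would add a further free-energy cost.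

B: Now the calculation. How high does it go?

A: Counting starts at the separated molecules, in gas-phase free energy (1 atm, 298 K, Grimme's treatment of low modes). The source of both geometries and energies is the neural network potential OrbMol v2. The two sides differ by a 6.1 kcal/mol reaction energy between the isolated, relaxed molecules of both sides. The step costs a 26.3 kcal/mol barrier. The blind forecast of 19.0 kcal/mol for the barrier lay 7.3 kcal/mol too low. The path started from a single starting conformer.

B: What does the saddle point look like?

A: Bond orders are of Wiberg's kind, by GFN2-xTB. Around C9 the saddle point shows C9-C1 with a bond order of 1.50 in the transition structure next to N5-C9 with a bond order of 1.29. At the imine and the carboxyl group it shows C10-N11 with a bond order of 1.53 and O2-C6 with a bond order of 1.34. The three drawn bonds appear as C10-C1 with a bond order of 0.21, N11-H2 with a bond order of 0.60 and H2-O2 with a bond order of 0.27.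

B: Give me the lengths, carbons to begin with.

A: The new bond comes out with C10-C1 of length 1.57 Å in the path's last minimum. The saddle point shows C10-C1 of length 2.40 Å at the transition state. The forecast of 2.05 Å for C10-C1 turned out 0.35 Å too short.

B: And H2?

A: On the acid side the computation shows H2-O2 at 0.98 Å at the reactant end. Between the two heavy atoms, the saddle point shows H2-O2 of length 1.35 Å at the saddle point and an N11-H2 distance of 1.14 Å in the transition structure. The forecast of 1.20 Å for N11-H2 lay 0.06 Å too long. The potential imitates ωB97M-V with def2-TZVPD. The energy of the saddle point was lowered by three tenths of a kcal/mol, a shift fitted to DFT on like steps. A hydrogen bond that is not drawn joins a hydroxyl hydrogen of the substrate to a carbonyl oxygen of the pyranone proline enamine at the start.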